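Student: When someone quotes "the barrier" for this rearrangement, which number do they mean?

Tutor: Start with the ring of atoms in which the bonds change. In `Clc1cccc(/[CH:7]=[CH:4]\[O:3][CH2:5][CH:9]=[CH2:6])c1` the chain runs from C7 through C4, O3, C5 and C9 to C6, and when the two ends C7 and C6 meet, these six atoms make a ring. The saddle point has exactly this ring of six atoms, in the boat shape.

Now read the changes off the drawn structures. C7-C6 forms. O3-C5 breaks. C4-O3 rises to a double bond, and so does C5-C9. C7-C4 drops to a single bond, and C9-C6 does the same. What comes out is `Clc1cccc([C@@H:7]([CH2:6][CH:9]=[CH2:5])[CH:4]=[O:3])c1`, with an aldehyde group at C4 and the allyl chain now hanging from C7 next to the chlorophenyl ring.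

That is one molecule, one step, one saddle point. How high does it lie? Before any figure means something, we have to say how we count, and for everything below the level is ωB97M-V/def2-TZVP//B3LYP-D3(BJ)/def2-SVP in the gas phase and the energies are given in electronic energy, unless something else is named; a barrier is counted from the reactant at its lowest located minimum.

With that settled, the calculation finds a 35.7 kcal/mol barrier in electronic energy above the reactant at its lowest located minimum at ωB97M-V/def2-TZVP//B3LYP-D3(BJ)/def2-SVP in the gas phase.

The next question is where the count starts. The path leading back from the saddle point ends in a minimum of its own. For the same saddle point the computed path yields a 32.3 kcal/mol barrier in electronic energy above the minimum at the reactant end of the path at ωB97M-V/def2-TZVP//B3LYP-D3(BJ)/def2-SVP in the gas phase. There are two starting points here, and a quoted barrier has to name which one it uses.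

What happens if the geometries stay as they are and only the level changes? Take the geometry's own level as the reference. Within the same functional, going from B3LYP-D3(BJ)/def2-SVP to B3LYP-D3(BJ)/6-31G(d)//B3LYP-D3(BJ)/def2-SVP, in electronic energy in the gas phase, lowers the barrier, counted from the reactant at its lowest located minimum, by 2.1 kcal/mol. With the other functional, going from B3LYP-D3(BJ)/def2-SVP to M06-2X/6-311+G(d,p)//B3LYP-D3(BJ)/def2-SVP, in electronic energy in the gas phase, raises the barrier, counted from the reactant at its lowest located minimum, by 7.2 kcal/mol. With its other basis, going from B3LYP-D3(BJ)/def2-SVP to M06-2X/def2-TZVP//B3LYP-D3(BJ)/def2-SVP, in electronic energy in the gas phase, raises the barrier, counted from the reactant at its lowest located minimum, by 8.5 kcal/mol.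

Set side by side, on the geometries optimised at B3LYP-D3(BJ)/def2-SVP, the saddle point's and those of the minima on both sides, the barrier in electronic energy above the reactant at its lowest located minimum in the gas phase comes to 28.6 kcal/mol at B3LYP-D3(BJ)/def2-SVP, 26.5 kcal/mol at B3LYP-D3(BJ)/6-31G(d), 35.8 kcal/mol at M06-2X/6-311+G(d,p), 37.1 kcal/mol at M06-2X/def2-TZVP and 35.7 kcal/mol at ωB97M-V/def2-TZVP.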